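Which bonds have to be made and broken in `COc1cccc(C[CH2:2][C:3](=O)[CH:5]=[N+:7]=[N-:6])c1>>COc1cccc(C[CH2:2][CH:5]=[C:3]=O)c1.[N:7]#[N:6]`?

As drawn, from left to right, this step is a Wolff rearrangement.

One new bond forms, C2-C5, and two bonds break, C2-C3 and C5-N7. Two further bonds change their order as drawn: C3-C5 rises to a double bond, and N7-N6 rises to a triple bond.

What is the starting molecule? `COc1cccc(C[CH2:2][C:3](=O)[CH:5]=[N+:7]=[N-:6])c1` is a diazo ketone. Its benzene ring carries a methoxy group and, meta to that group, a chain of two methylene groups. The second of these methylene groups is C2, and it is bound to the carbonyl carbon C3. The diazo group stands on the other side of C3, with C5 as its carbon.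

What sits at the reacting atoms? C2 bears two hydrogens and the neighbouring methylene group of the chain, which links it to the benzene ring. C3 bears the carbonyl oxygen and is singly bound to both C2 and C5. C5 bears one hydrogen and is doubly bound to N7. N7 carries a formal positive charge, and the terminal atom N6 carries a formal negative charge. The methoxy group and the benzene ring stand outside the list of bonds that change.

What is new in the product? `COc1cccc(C[CH2:2][CH:5]=[C:3]=O)c1` is a ketene: C5 now bears C2 and one hydrogen, and C3 bears its oxygen and a double bond to C5, with C2 gone from it. N7 and N6 stand apart as dinitrogen, `N#N`.

In this class one molecule passes through the saddle point; level, geometries and harmonic frequencies: B3LYP-D3(BJ)/def2-SVP, gas phase; both barriers count from the reactant at its lowest located minimum. Added here is the change in zero-point energy, the energy that a molecule's vibrations keep even at absolute zero. In electronic energy 43.2 kcal/mol, with zero-point energy 39.4 kcal/mol: this reaction's correction comes to -3.8 kcal/mol. Four in five of 104 counted reactions of the class show a correction from -3.9 kcal/mol to -3.3 kcal/mol, median -3.6 kcal/mol. For a further reaction of the class: its electronic barrier less 3.6 kcal/mol, margin 0.3 kcal/mol: enough in at least four of five counted reactions. Here: 39.6 kcal/mol with the median correction, 39.4 kcal/mol by the calculation: 0.2 kcal/mol apart, inside the margin. On the same geometries the more reliable ωB97M-V/def2-TZVP gives this step an electronic barrier of 32.7 kcal/mol.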